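Two bonds have to be made in `COc1ccc([N:5]=[N+:4]=[N-:6])cc1.C[C:3]#[C:7]Br>>COc1ccc(-[n:5]2[n:4][n:6][c:7](Br)[c:3]2C)cc1`, N5-C3 and N6-C7, and no bond has to break outright. N5 is the azide nitrogen that carries the aryl ring, whose methoxy group stands para to it. N6 is the terminal nitrogen of the chain, and N4 lies between them. As drawn, N4 bears a formal positive charge and N6 a formal negative one. The alkyne has two different ends: C3 carries the methyl group and C7 carries the bromine. The azide can therefore meet it in two orientations. The one drawn pairs N5 with C3 and N6 with C7, which places the aryl ring and the methyl group on neighbouring atoms of the product ring and puts the bromine on the carbon next to N6. In the alkyne, C3 and C7 are each joined to the other and to one substituent; in the product each has gained a bond to a nitrogen. The new bonds close a five-membered ring of three nitrogens and two carbons, and reading round that ring the atoms run N5, N4, N6, C7, C3. Three further bonds change without breaking: N4-N5 and N4-N6 are drawn as double bonds in the azide and as ring bonds in the product, and C3-C7 is drawn as a triple bond in the alkyne and as a ring bond in the product. No bond of the aryl ring or the methoxy group changes as drawn, and the bromine and the methyl group stay on their carbons. How high does the saddle point of this step lie? Energies are electronic, at B3LYP-D3(BJ)/def2-SVP; the barrier is counted from the complex of the two partners; each number in a solvent rests on single points at the gas-phase geometries and is set against the gas phase; 0.5 kcal/mol or less counts as about the same. For the joining of the azide and the alkyne, the calculation finds a barrier of 22.3 kcal/mol in the gas phase. Acetonitrile lowers the barrier by 0.1 kcal/mol in the conductor-like model and lowers it by 1.1 kcal/mol in SMD: the first counts as about the same as in the gas phase. Toluene leaves the barrier unchanged to the tenth of a kcal/mol in the conductor-like model and lowers it by 1.2 kcal/mol in SMD: the first counts as about the same as in the gas phase. In the conductor-like model the barrier comes out about the same in acetonitrile and in toluene: 0.1 kcal/mol apart. By charge is meant the IAO charge. The labelled atoms are N5, N4 and N6 of the azide chain and C3 and C7 of the alkyne: N5-C3 and N6-C7 form at them, and N4-N5, N4-N6 and C3-C7 go from the double and triple bonds drawn in the reactants to the ring bonds drawn in the product. At the transition state the labelled atoms bear 0.26 e less charge, signs aside, than at the reactant end of the path. Of every 100 steps computed alike whose labelled atoms bear over 0.10 e less charge, signs aside, at the transition state, acetonitrile in the conductor-like model lowers the barrier in 31, leaves it about the same in 36 and raises it in 33: this step is one of the 36 with about the same barrier; in SMD acetonitrile lowers this step's barrier.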